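Which bonds are made and broken in `[N-:7]=[N+:6]=[O:2].CCCC[C:3]#[CH:9]>>CCCC[c:3]1[o:2][n:6][n:7][cH:9]1`, and what sits at the atoms that react? The step drawn here, read from left to right, is a 1,3-dipolar cycloaddition of nitrous oxide to an alkyne. Two bonds form, O2-C3 and N7-C9, and none is drawn as breaking. Nitrous oxide is a chain of three atoms, N7, N6 and O2, with a formal negative charge on N7 and a formal positive charge on N6; O2 and N7 are its two ends. The alkyne has a triple bond between C3 and C9: C3 carries a straight butyl chain, C9 a hydrogen. The product is a five-membered ring, in sequence O2, N6, N7, C9, C3, with neither formal charge left. O2-N6 and N6-N7, each drawn double in nitrous oxide, and C3-C9, drawn triple in the alkyne, are bonds of that ring. The barriers told here are electronic energies, all at B3LYP-D3(BJ)/def2-SVP; a solvent model enters by single points alone, on the geometries optimised in the gas phase; every barrier is taken from the separated molecules. From the gas phase to a conductor-like polarizable continuum model of acetonitrile this step's barrier goes from 22.7 kcal/mol to 24.2 kcal/mol: the change of medium shifts the barrier by +1.5 kcal/mol. Looking at all 99 counted steps of this class, the shifts centre on a median of +1.7 kcal/mol, with eight of ten inside +1.3 kcal/mol to +2.3 kcal/mol; this step, itself counted, lies within that span. Turning to a further step of this class, the class's rule gives that step's barrier in the conductor-like model of acetonitrile as the one in the gas phase plus 1.7 kcal/mol, plus or minus 0.6 kcal/mol (so far does the span reach from its median); the margin is as wide as the shift scatters in the class and says nothing of a model's accuracy. On the present step 22.7 kcal/mol plus 1.7 kcal/mol comes out at 24.4 kcal/mol, beside 24.2 kcal/mol computed in the conductor-like model of acetonitrile, a distance of 0.2 kcal/mol, inside the margin; the barrier in the gas phase, left as it is, lies 1.5 kcal/mol from the value computed in the conductor-like model of acetonitrile.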